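Take the two molecules as drawn, and look at what sits on the atoms that react: `COC(=O)[N-:3][N+:6](C)=[CH2:7].NC(=O)[CH:9]=[CH2:4]>>COC(=O)[N:3]1[N:6](C)[CH2:7][CH2:4][C@@H:9]1C(N)=O`. As drawn, from left to right, this step is a 1,3-dipolar cycloaddition of an azomethine imine to an alkene.

What do you find on the left-hand molecule, `[CH2:7]=[N+:6](C)[N-:3]C(=O)OC`? Read along its chain of three atoms, N3, N6 and C7. N3 carries the formal negative charge and a methoxycarbonyl group, joined through that group's carbonyl carbon. N6 carries the formal positive charge and a methyl group, and it is double-bonded to C7. And C7? It is a methylene end, with two hydrogens and no substituent. Now turn to the partner, `[CH2:4]=[CH:9]C(N)=O`. Here you have a carbon-carbon double bond between C9 and C4. C9 bears one hydrogen and a primary amide group, joined through the amide's carbonyl carbon. C4 is a methylene end, with two hydrogens.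

Which atoms meet? The labels tell you: the methylene carbon C7 meets the methylene carbon C4, and N3 meets C9, the carbon that bears the amide group. Two bonds form, C7-C4 and N3-C9. C7-N6 drops to a single bond, and C4-C9 drops to a single bond. What is new in the product, `COC(=O)[N:3]1[C@@H:9](C(N)=O)[CH2:4][CH2:7][N:6]1C`? A saturated five-membered ring of N3, N6, C7, C4 and C9, with both formal charges gone; N3 keeps its methoxycarbonyl group, N6 keeps its methyl group, and C9 is now a stereocentre bearing the amide group and one hydrogen.

Barriers from the complex of the two partners, in electronic energy, in the gas phase, on geometries optimised at B3LYP-D3(BJ)/def2-SVP. At B3LYP-D3(BJ)/def2-SVP the saddle point lies 7.3 kcal/mol below the separated molecules and above the complex to which they first bind, 12.0 kcal/mol below them: the barriers here count from that complex. One caution: in a basis of this size each partner borrows the other's basis functions once the two are close, which lowers the complex and the transition state by a few kcal/mol against the separated molecules (basis-set superposition). This step's barrier is 4.7 kcal/mol at B3LYP-D3(BJ)/def2-SVP and 8.2 kcal/mol at ωB97M-V/def2-TZVP: it moves by +3.5 kcal/mol. The 133 steps of its class computed alike show +3.7 kcal/mol in the median for that change, eight of ten between +2.5 kcal/mol and +4.4 kcal/mol: this step lies inside that span. What to allow for on a next step of this class computed alike: 1.2 kcal/mol around the barrier at B3LYP-D3(BJ)/def2-SVP with the class's median added, as in eight of ten or more of these steps. This step's own sum, 8.4 kcal/mol, misses its barrier at ωB97M-V/def2-TZVP by 0.2 kcal/mol: within the allowance; taken as it is, the barrier at B3LYP-D3(BJ)/def2-SVP misses that at ωB97M-V/def2-TZVP by 3.5 kcal/mol; this step is itself among the 133 steps counted.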